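What happens when propene meets ethylhydrazine, and how high is the barrier of that step?

The ring of atoms in which the bonds change belongs to this reaction, `C[CH:1]=[CH2:7].C[CH2:6][NH:4]N>>C/[CH:6]=[N:4]/N.C[CH2:1][CH3:7]`, and at the saddle point it holds six reacting atoms: C1, C7, H4, N4, C6 and H6. The steps classed with this one are steps that start from two molecules, taken from a public data set and computed anew; they share one pattern of bonds with it: two carbon-hydrogen bonds form, a carbon-hydrogen bond breaks, a hydrogen-nitrogen bond breaks, a carbon-nitrogen single bond becomes a double bond and a carbon-carbon double bond becomes a single bond. Of a structure only the changing bonds, and which of them have an atom in common, decide on membership; 10 non-hydrogen atoms is the largest member's size.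

The first molecule is propene, `[CH2:7]=[CH:1]C`. Its double bond joins C1, which carries the methyl group and one hydrogen, to C7, the terminal methylene carbon. The second molecule is ethylhydrazine, `C[CH2:6][NH:4]N`. Its C6 is a methylene carbon that carries a methyl group, H6, a second hydrogen and N4. N4 carries H4 and an amino group, and it is bonded directly to C6. In the step, the C6-H6 bond breaks and the N4-H4 bond breaks. C1-H6 forms at one alkene carbon, and C7-H4 forms at the other. C6-N4 rises to a double bond, and C1-C7 drops to a single bond. Two molecules result. One is the hydrazone `C/[CH:6]=[N:4]/N`, in which C6 bears the methyl group and one hydrogen, and N4 bears the amino group and no hydrogen. The other is propane, `C[CH2:1][CH3:7]`, in which C1 now bears the former H6 and C7 now bears the former H4.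

The two barriers told here count from the separated molecules; in this class two molecules meet at the saddle point; all at B3LYP-D3(BJ)/def2-SVP in the gas phase, the geometries and harmonic frequencies too. No vibration is ever at rest; what all of them keep at absolute zero is the zero-point energy, and its change enters the barrier. A correction of -3.6 kcal/mol leads from this step's barrier of 31.9 kcal/mol in electronic energy to 28.3 kcal/mol with zero-point energy. Over 51 counted steps of the class: a median correction of -3.2 kcal/mol, -3.7 kcal/mol to -2.8 kcal/mol for four in five; this step's correction lies inside that range. Taking 3.2 kcal/mol off the electronic barrier of each of these steps gave the one with zero-point energy to within 0.5 kcal/mol in at least four cases in five: the margin to keep. The rule's answer for this step is 28.7 kcal/mol, the calculated barrier 28.3 kcal/mol; they part by 0.4 kcal/mol: inside the margin. This step's electronic barrier is better taken from ωB97M-V/def2-TZVP, which on the same geometries gives 42.3 kcal/mol.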